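`[O:7]=[CH2:9].C[C:8](O)([OH:1])[CH3:5]`

Look at the bonds C9-C5, O7-H1, C5-C8 and H1-O1 in this step, and ask which of them have to be made and which broken: `[O:7]=[CH2:9].C[C:8](O)([OH:1])[CH3:5]>>C[C:8](O)=[O:1].[OH:7][CH2:9][CH3:5]`. What changes in this step is this: a carbon-carbon bond forms, a hydrogen-oxygen bond forms, a carbon-carbon bond breaks, a hydrogen-oxygen bond breaks, a carbon-oxygen single bond becomes a double bond and a carbon-oxygen double bond becomes a single bond; the class of this step holds steps that start from two molecules, taken from a public data set and computed anew, that share one pattern of such changes with it. The sorting looks at the changing bonds and at which of them share an atom, at nothing beyond in the molecules; the members hold up to 10 non-hydrogen atoms.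

You make C9-C5 and O7-H1, and you break C5-C8 and H1-O1. What are the two molecules? One is formaldehyde, where C9 carries two hydrogens and a double bond to O7. The other is propane-2,2-diol, a geminal diol. Its central carbon, C8, carries O1 with H1 on it, another hydroxyl group, the methyl carbon C5 and a further methyl group. Which atoms change partners? There are two of them: the methyl carbon C5 passes from C8 to C9, and H1 passes from O1 to O7. What happens to the two carbon-oxygen bonds at the reacting centres? C8-O1 rises to a double bond, and C9-O7 drops to a single bond. At the saddle point the reacting atoms form a ring of six atoms. What is new in the products? C8 now bears a double bond to O1, which makes acetic acid; C9 now bears the methyl group, and O7 bears the former H1, which makes ethanol.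

The geometries come from B3LYP-D3(BJ)/def2-SVP; the barriers, electronic energies in the gas phase, count from the separated molecules. From M06-2X/def2-TZVP to ωB97M-V/def2-TZVP this step's barrier goes from 60.6 kcal/mol to 62.1 kcal/mol: by +1.5 kcal/mol. The class's own record, 119 steps computed alike: a median move of +1.4 kcal/mol, eight of ten from -0.2 kcal/mol to +2.2 kcal/mol: this step lies inside that span. The class's median move, +1.4 kcal/mol, is smaller than the allowance, so it is the allowance that counts; for a next step of this class computed alike, add the class's median to its barrier at M06-2X/def2-TZVP and allow 1.6 kcal/mol either way for the barrier at ωB97M-V/def2-TZVP: of the steps counted, eight of ten or more bear that out. This step's own barriers, 60.6 kcal/mol at M06-2X/def2-TZVP and 62.1 kcal/mol at ωB97M-V/def2-TZVP, differ by 1.5 kcal/mol; the class's median added gives a sum of 62.0 kcal/mol, 0.1 kcal/mol away: within the allowance. The 119 steps counted include this step.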